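Student: What happens along the path of this reaction, and how high is its barrier?

Tutor: Let us start with the drawing and take the reaction as it stands: `CC(C)C[C:8](/[CH:7]=[N:3]/C)=[CH:4]/[O:9][C:5](C)=O>>CC(C)C/[C:8](=[CH:7]/[N:3](C)[C:5](C)=O)[CH:4]=[O:9]`. On the left, C5 is the carbon of an acetyl group: it carries a methyl group and a doubly bonded oxygen, and its remaining bond goes to O9. O9 is bonded to C4, a carbon with one hydrogen and a double bond to C8. C8 carries an isobutyl group and a single bond to C7. C7 has one hydrogen and a double bond to N3, and N3 carries a methyl group. The atoms N3, C7, C8, C4 and O9 form one chain, with C5 at its oxygen end.

On the right, the acetyl group stands on N3, which also carries its methyl group, and C4 carries one hydrogen and a double bond to O9: an aldehyde group. C5 keeps its methyl group and its doubly bonded oxygen on both sides, and the isobutyl group stays on C8. Comparing the two sides, N3-C5 forms and O9-C5 breaks. Along the chain, C7-C8 rises to a double bond, C4-O9 rises to a double bond, N3-C7 drops to a single bond and C8-C4 drops to a single bond.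

The step drawn here, read from left to right, is a 1,5-shift of an acyl group from oxygen to nitrogen.

The drawing says nothing about energies: how high the path climbs, where its highest point lies, or where it ends. To walk along the path, we need two conventions. The level is B3LYP-D3(BJ)/def2-SVP in the gas phase and the energies are given in electronic energy, unless something else is named; a barrier is counted from the minimum at the reactant end of the path. Bond orders are Wiberg bond orders in the IAO basis.

Take the atoms around C5, and watch N3 and O9: 1% into the stretch of the path in which the bonds change, the electronic energy at B3LYP-D3(BJ)/def2-SVP in the gas phase stands at 2.6 kcal/mol above the minimum at the reactant end of the path; N3-C5 is 2.40 Å long (bond order 0.07), O9-C5 is 1.39 Å long (0.94).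

Where does the transition state lie? The transition state comes at 33% of the stretch of the path in which the bonds change. Judged by how far the bond changes have come, the transition state is early.

How high does it stand? The calculation gives an 8.9 kcal/mol barrier in electronic energy above the minimum at the reactant end of the path at B3LYP-D3(BJ)/def2-SVP in the gas phase. Beside it stands an 11.4 kcal/mol barrier in electronic energy above the minimum at the reactant end of the path at ωB97M-V/def2-TZVP//B3LYP-D3(BJ)/def2-SVP in the gas phase. The path has a single stage.

Now look again at C5 and its two neighbours N3 and O9: 51% into the stretch of the path in which the bonds change, the electronic energy at B3LYP-D3(BJ)/def2-SVP in the gas phase stands at 3.8 kcal/mol above the minimum at the reactant end of the path; N3-C5 is 1.54 Å long (bond order 0.81), O9-C5 is 1.87 Å long (0.31).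

The point at 51% of that stretch is not the path's end: its energy stands 9.4 kcal/mol above the minimum at the product end of the path. The step has a -5.6 kcal/mol reaction energy in electronic energy between the minima at the two ends of the path at B3LYP-D3(BJ)/def2-SVP in the gas phase.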